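`C[S@:8](=[O:7])[CH2:5]/[CH:2]=[CH:4]/C(F)F`

The question is which bonds this step changes, between which atoms, and how it stands within its class. A methyl group and O7 sit on S8, the methylene C5 sits next to S8, and a difluoromethyl group sits on C4, as drawn in `C[S@:8](=[O:7])[CH2:5]/[CH:2]=[CH:4]/C(F)F>>C[S:8][O:7][C@H:4](C(F)F)[CH:2]=[CH2:5]`. The step drawn here, read from left to right, is a [2,3]-sigmatropic rearrangement of an allylic sulfoxide or selenoxide (the Mislow-Evans type). The reactant is a sulfoxide with S8 as its stereocentre: S8 is bonded to the methyl group, to C5 and, doubly, to O7, and the chain runs from C5 to C2, which a trans double bond joins to C4. The product is a sulfenate ester with a terminal vinyl group: O7 bridges S8 and C4, and C4 is the stereocentre, bearing one hydrogen, the difluoromethyl group and C2, which ends in the methylene C5. C4-O7 forms as the new bond. C5-S8 breaks. C2-C5 rises to a double bond, C4-C2 drops to a single bond, and S8-O7 drops to a single bond. Each reaction energy is taken between the reactant and the product, each at its lowest located minimum; all energies are electronic energies in the gas phase; only the level of the energy changes: the geometries are those of B3LYP-D3(BJ)/def2-SVP. The reaction energy of this step is -10.6 kcal/mol at B3LYP-D3(BJ)/def2-SVP, 0.2 kcal/mol at ωB97M-V/def2-TZVP: a shift of +10.8 kcal/mol; the reaction energy's sign turns between the two levels. In this class, with 139 steps counted, the median shift is +8.8 kcal/mol, with eight of ten between +2.1 kcal/mol and +10.7 kcal/mol; among those counted, this step lies over that span. With a further step of this class in hand, its reaction energy at B3LYP-D3(BJ)/def2-SVP plus 8.8 kcal/mol stands for the one at ωB97M-V/def2-TZVP, usually to within 6.7 kcal/mol, as far as that span reaches from the median; that margin is on the change of level alone. Worked on this step, -10.6 kcal/mol plus 8.8 kcal/mol makes -1.8 kcal/mol; the calculation at ωB97M-V/def2-TZVP has 0.2 kcal/mol; 2.0 kcal/mol apart, inside the margin; a step beyond the span's end nearer the median can still lie inside the margin, which is the span's longer side.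

How often such an estimate holds was counted on some computed cases of the class; for further cases it may hold less often.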